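`FC(F)(F)c1cc2c(nc([nH]2)C(c2ccc(-c3cccc(C#N)c3)cc2)=C2C[CH2:5][N:3]([C:2]([c:6]3[n:7](ccc3)C)=[O:1])[CH2:4]C2)cc1F`

The part that moves here is C2-N3, the bond from the carbonyl carbon C2 to the piperidine nitrogen N3. Here is the whole molecule: `FC(F)(F)c1cc2c(nc([nH]2)C(c2ccc(-c3cccc(C#N)c3)cc2)=C2C[CH2:5][N:3]([C:2]([c:6]3[n:7](ccc3)C)=[O:1])[CH2:4]C2)cc1F` C2 also carries a pyrrole ring through C6, with a methyl group on the neighbouring N7, and N3 sits between the ring methylenes C4 and C5. No bond forms or breaks: this is a turn about the bond from carbon to nitrogen of a tertiary amide. Across the piperidine ring, an exocyclic alkene holds a benzimidazole on one side and a biaryl on the other. The source of energies and structures is OrbMol v2 (a neural network potential).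

Given a note on the starting form, the drawing and the kind of step, and no number, the forecaster traced the barrier to losing the donation of the N3 lone pair into the carbonyl. It pictured N3 pyramidalising at the saddle point as that pair left conjugation with the carbonyl. It then trimmed the usual cost of a simple dialkyl amide, reasoning that the electron-rich pyrrole at C6 competed with N3 in donating to the carbonyl. It also reasoned that the methyl on N7 crowded the acyl group and raised the starting form, while the saddle point eased the clash between the ring methylenes and the pyrrole. Because C4 and C5 were almost equivalent and the only asymmetry sat remotely at the alkene, it judged that the two ends had to lie almost level. It also reasoned that the lost conjugation left C2-N3 at the transition state as almost a single bond.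

Now the calculation, starting with the two ends. The two different groups on the alkene make C4 and C5 not quite equivalent: the two ends are distinct rotamers, and may also differ in how the rest is folded. C4 and C5 trade places: C4 is on the side of O1 in the first minimum, C5 in the second minimum. Energies go first in these notes, then geometry. Gas-phase electronic energy is meant, counted from the starting form, where nothing else is named. The path passes through a saddle point 12.6 kcal/mol above the start in electronic energy. The path began from a single initial conformer. For the barrier in electronic energy the guess came to 14.5 kcal/mol, 1.9 kcal/mol too high. The thermal treatment gives 13.2 kcal/mol as the free energy of activation at 298 K and one atmosphere (Grimme's treatment of low modes). Counted from the start, the final form is 2.6 kcal/mol higher in electronic energy. The forecast of 0.1 kcal/mol for the end minus the start in electronic energy turned out 2.5 kcal/mol too low. From the second minimum, the path faces a barrier of 10.0 kcal/mol in electronic energy for the way back.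

Next comes the axis itself. C2-N3 is 1.44 Å at the saddle, against 1.36 Å in the first minimum and 1.37 Å in the second minimum. On the axis at the saddle point the forecaster gave 1.45 Å, which is 0.01 Å too long. Now look at the atoms around it. The total of the bond angles around N3 goes from 358° in the first minimum to about 335° in the transition structure and to 357° in the second minimum. At the saddle point both groups on N3 lean toward O1, one on each face of the carbonyl plane. Just one of the two ways over the top was calculated. The torsion O1-C2-N3-C5 goes from about 160° through 63° at the saddle point to about 0°. The torsion O1-C2-N3-C4 runs from about -5° in the first minimum to -63° at the saddle and to about -160° in the second minimum. Last, the acyl side of the molecule. C6-C2 turns as well on the way. At the saddle point the departure from flat about C6-C2 comes to about 0°; it is about 30° in the first minimum and about 35° in the second minimum. At the saddle point C2-C6 comes to 1.45 Å; it is 1.48 Å in the first minimum and 1.48 Å in the second minimum. OrbMol v2 approximates ωB97M-V in def2-TZVPD.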